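Bonds first. In `C1C[N+:9]([O-:8])=[CH:4]C1.c1cncc(C[C:2]#[CH:1])c1>>c1cncc(C[C:2]2=[CH:1][O:8][N:9]3CCC[C@@H:4]32)c1`, C4-C2 and O8-C1 have to form. Nothing drawn breaks outright, but C4-N9 drops to a single bond, and C2-C1 goes from a triple bond to a double bond. As drawn, from left to right, this step is a 1,3-dipolar cycloaddition of a nitrone to an alkyne.

Reading the two sides: the five-membered ring of `[O-:8][N+:9]1=[CH:4]CCC1` carries O8 on N9, and C4 is the ring carbon double-bonded to N9. In `[CH:1]#[C:2]Cc1cccnc1`, C1 is the terminal alkyne carbon, and C2 carries the methylene link to the pyridine ring. The new ring of the product holds C1, C2, C4, N9 and O8, and it shares C4-N9 with the original ring.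

The saddle point and the minima on both sides were optimised at B3LYP-D3(BJ)/def2-SVP, in the gas phase. At the saddle point the reacting atoms form a ring of five atoms. Every other level is a single point on those geometries. How high is the barrier at each level? How far does each value lie from the one at the geometry's own level?

What follows is electronic energy at B3LYP-D3(BJ)/def2-SVP in the gas phase, with each barrier counted from the separated molecules, wherever nothing else is named. The starting value is a 6.7 kcal/mol barrier at B3LYP-D3(BJ)/def2-SVP in the gas phase, in electronic energy, above the separated molecules.

I take the two levels that share a basis set to begin with. The first of them gives a 16.6 kcal/mol barrier at B3LYP/6-31G(d)//B3LYP-D3(BJ)/def2-SVP in the gas phase, in electronic energy, above the separated molecules. Its partner comes out with an 8.9 kcal/mol barrier at M06-2X/6-31G(d)//B3LYP-D3(BJ)/def2-SVP in the gas phase, in electronic energy, above the separated molecules. Next is the level that keeps the basis set of the geometry's own level, and the computed result is a 5.6 kcal/mol barrier at PBE0-D3(BJ)/def2-SVP//B3LYP-D3(BJ)/def2-SVP in the gas phase, in electronic energy, above the separated molecules. The remaining two levels each have a basis set of their own. One yields a 12.1 kcal/mol barrier at ωB97M-V/def2-TZVP//B3LYP-D3(BJ)/def2-SVP in the gas phase, in electronic energy, above the separated molecules. The other yields a 12.1 kcal/mol barrier at ωB97X-D/6-311+G(d,p)//B3LYP-D3(BJ)/def2-SVP in the gas phase, in electronic energy, above the separated molecules.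

Now the product side: what separates `C1=C(Cc2cccnc2)[C@H]2CCCN2O1` from the two reactants, level by level? The geometry's own level comes with a reaction energy of -50.4 kcal/mol at B3LYP-D3(BJ)/def2-SVP in the gas phase, in electronic energy, between the separate, relaxed molecules of the two sides. The first of the pair sharing a basis set has a reaction energy of -43.3 kcal/mol at B3LYP/6-31G(d)//B3LYP-D3(BJ)/def2-SVP in the gas phase, in electronic energy, between the separate, relaxed molecules of the two sides. Its partner has a reaction energy of -55.8 kcal/mol at M06-2X/6-31G(d)//B3LYP-D3(BJ)/def2-SVP in the gas phase, in electronic energy, between the separate, relaxed molecules of the two sides. The third level has a reaction energy of -57.1 kcal/mol at PBE0-D3(BJ)/def2-SVP//B3LYP-D3(BJ)/def2-SVP in the gas phase, in electronic energy, between the separate, relaxed molecules of the two sides. The last two have a reaction energy of -50.2 kcal/mol at ωB97M-V/def2-TZVP//B3LYP-D3(BJ)/def2-SVP in the gas phase, in electronic energy, between the separate, relaxed molecules of the two sides and a reaction energy of -49.0 kcal/mol at ωB97X-D/6-311+G(d,p)//B3LYP-D3(BJ)/def2-SVP in the gas phase, in electronic energy, between the separate, relaxed molecules of the two sides.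

Back to the saddle point, for the shifts, level by level in the same order. For the opening level of the list, from B3LYP-D3(BJ)/def2-SVP to B3LYP/6-31G(d)//B3LYP-D3(BJ)/def2-SVP the barrier, counted from the separated molecules, rises by 9.9 kcal/mol; both barriers are in electronic energy in the gas phase. Its partner on that basis set is next: from B3LYP-D3(BJ)/def2-SVP to M06-2X/6-31G(d)//B3LYP-D3(BJ)/def2-SVP the barrier, counted from the separated molecules, rises by 2.2 kcal/mol; both barriers are in electronic energy in the gas phase. For the third level, from B3LYP-D3(BJ)/def2-SVP to PBE0-D3(BJ)/def2-SVP//B3LYP-D3(BJ)/def2-SVP the barrier, counted from the separated molecules, falls by 1.1 kcal/mol; both barriers are in electronic energy in the gas phase. Then the closing pair, one at a time. For the fourth level, from B3LYP-D3(BJ)/def2-SVP to ωB97M-V/def2-TZVP//B3LYP-D3(BJ)/def2-SVP the barrier, counted from the separated molecules, rises by 5.4 kcal/mol; both barriers are in electronic energy in the gas phase. For the fifth, from B3LYP-D3(BJ)/def2-SVP to ωB97X-D/6-311+G(d,p)//B3LYP-D3(BJ)/def2-SVP the barrier, counted from the separated molecules, rises by 5.4 kcal/mol; both barriers are in electronic energy in the gas phase.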